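Student's question: how high is the barrier for this step, and how much does the number depend on the level of theory?

In `N#Cc1cccc([S@@:6](=O)[O:3][CH2:5][C:2]#[CH:1])c1>>N#Cc1cccc([S@:6](=O)([CH:1]=[C:2]=[CH2:5])=[O:3])c1`, C1-S6 forms and C5-O3 breaks: one bond is made and one is broken. Start with the reactant. S6 carries the aryl ring with its cyano group, a terminal oxygen and O3. O3 leads to the methylene carbon C5, and C5 is joined to the alkyne carbon C2, whose triple bond ends at C1. In the product, the far end of that chain has become attached to sulfur. C1 is bonded to S6, and the three carbons C1, C2 and C5 now form an allene. Along the way, C2-C5 rises to a double bond, O3-S6 rises to a double bond, and the triple bond C1-C2 becomes a double bond. At the saddle point, the reacting atoms C1, C2, C5, O3 and S6 form a ring of five atoms.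

The step drawn here, read from left to right, is a [2,3] rearrangement of a propargyl sulfinate to an allenyl sulfone.

The saddle point and the minima on both sides were optimised at B3LYP-D3(BJ)/def2-SVP in gas phase, and every other level is a single point on those geometries. Two questions are open. How much energy does the reactant need to reach that saddle point? And how far does the answer differ from level to level? What follows is electronic energy at B3LYP-D3(BJ)/def2-SVP in the gas phase wherever nothing else is named, with each barrier counted from the reactant at its lowest located minimum.

Take the shifts one at a time, starting with the dispersion term: at B3LYP-D3(BJ)/def2-SVP, in electronic energy, the D3(BJ) dispersion term lowers the barrier, counted from the reactant at its lowest located minimum, by 2.5 kcal/mol. Next, the basis set changes: set against B3LYP-D3(BJ)/def2-SVP, B3LYP-D3(BJ)/6-31G(d)//B3LYP-D3(BJ)/def2-SVP lowers the barrier, counted from the reactant at its lowest located minimum, by 3.3 kcal/mol, both in electronic energy in the gas phase. Then the functional and the basis set both change: set against B3LYP-D3(BJ)/def2-SVP, ωB97X-D/def2-TZVP//B3LYP-D3(BJ)/def2-SVP lowers the barrier, counted from the reactant at its lowest located minimum, by 5.5 kcal/mol, both in electronic energy in the gas phase.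

As for the barriers themselves, keeping the structures of the saddle point and of the minima on both sides as B3LYP-D3(BJ)/def2-SVP gave them, the barrier in electronic energy above the reactant at its lowest located minimum in the gas phase is 33.4 kcal/mol at B3LYP-D3(BJ)/def2-SVP, 35.9 kcal/mol at B3LYP/def2-SVP, 30.1 kcal/mol at B3LYP-D3(BJ)/6-31G(d) and 27.9 kcal/mol at ωB97X-D/def2-TZVP.

Now the two ends of the step, as separate molecules. The geometry's own level gives a reaction energy in electronic energy between the separate, relaxed molecules of the two sides at B3LYP-D3(BJ)/def2-SVP in the gas phase that comes to -1.6 kcal/mol. Next in the same order stands a reaction energy in electronic energy between the separate, relaxed molecules of the two sides at B3LYP/def2-SVP//B3LYP-D3(BJ)/def2-SVP in the gas phase that comes to 0.4 kcal/mol. The change of basis set brings a reaction energy in electronic energy between the separate, relaxed molecules of the two sides at B3LYP-D3(BJ)/6-31G(d)//B3LYP-D3(BJ)/def2-SVP in the gas phase that comes to -7.0 kcal/mol. The last entry is a reaction energy in electronic energy between the separate, relaxed molecules of the two sides at ωB97X-D/def2-TZVP//B3LYP-D3(BJ)/def2-SVP in the gas phase that comes to -16.6 kcal/mol.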